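`CC(C)/[CH:8]=[S+:7]/[O-:4].c1coc([CH:9]=[CH2:2])c1>>CC(C)[C@@H:8]1[S:7][O:4][C@H:9](c2ccco2)[CH2:2]1`

`CC(C)/[CH:8]=[S+:7]/[O-:4].Fc1ccccc1[CH:9]=[CH2:2]>>CC(C)[C@@H:8]1[S:7][O:4][C@H:9](c2ccccc2F)[CH2:2]1`

Read from left to right, both reactions drawn here are of one class: each is a 1,3-dipolar cycloaddition of a sulfine (a thiocarbonyl oxide) to an alkene.

Same in both members: the sulfine partner, an open chain of C8, S7 and O4. C8 carries an isopropyl group and a hydrogen and is double-bonded to S7; S7 has a formal plus charge and O4 a formal minus charge. Also the same: the alkene unit of the other partner, where the methylene carbon C2 is double-bonded to C9, and C9 carries one hydrogen and a ring group.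

In the 2-furyl member and the 2-fluorophenyl member alike, two bonds form: C8-C2 and O4-C9. C8-S7 drops to a single bond, and C2-C9 drops to a single bond.

The one group that changes is the ring group on C9, an atom that takes up a new bond. In the 2-furyl member it is a furan ring, five-membered with one ring oxygen, joined to C9 through the ring carbon next to that oxygen, which puts the ring oxygen two bonds from C9. In the 2-fluorophenyl member it is a benzene ring with a fluorine on the carbon next to the point of attachment, which puts the fluorine three bonds from C9.

Each member gives a neutral five-membered ring running C8, S7, O4, C9, C2, with the isopropyl group on C8 and the ring group on C9. C8 and C9 are stereocentres in both drawn products.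

The two barriers have the same kind of zero: the separated molecules; two barriers that lie 1.0 kcal/mol or less apart count as too close to call; all barriers here come from one level, B3LYP-D3(BJ)/def2-SVP, in the gas phase; the geometries come from B3LYP-D3(BJ)/def2-SVP for both kinds of energy, the harmonic frequencies from the same level; for the free energies every molecule counts as an ideal gas at 1 atm and 298.15 K; at the saddle point the two molecules move as one: of two molecules' translation and rotation only one molecule's is left, and the free energy counts that loss where the electronic energy does not.

The 2-furyl member comes to a barrier of 3.0 kcal/mol in electronic energy, the 2-fluorophenyl member to one of 3.8 kcal/mol: 0.8 kcal/mol apart, and so too close to call.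

The barriers in free energy are 17.7 kcal/mol for the 2-furyl member and 19.1 kcal/mol for the 2-fluorophenyl member: the two lie 1.4 kcal/mol apart, and the 2-furyl member has the lower barrier.

The barriers move by +14.7 kcal/mol for the 2-furyl member and by +15.3 kcal/mol for the 2-fluorophenyl member between electronic energy and free energy; taken as the 2-fluorophenyl member's barrier less the 2-furyl member's, the gap is +0.8 kcal/mol in electronic energy and +1.4 kcal/mol in free energy, a move of 0.6 kcal/mol.

Across 436 counted pairs of 356 reactions in this class, a barrier's move has a median size of 14.8 kcal/mol, a gap's move one of 0.4 kcal/mol, and eight of ten gaps move by no more than 0.8 kcal/mol; 297 of the pairs have a gap that is called in electronic energy: in free energy the order is kept in 245 of these, turned round in none and too close to call in 52; this pair is one of those counted.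

With a further pair of the class in view, what the gap is in electronic energy serves as the estimate in free energy, and eight of ten stay within 0.8 kcal/mol of that; against a gap's 0.4 kcal/mol, a barrier's own median move is 14.8 kcal/mol: twice as much or more; none of these numbers says how accurate the harmonic treatment is.

The gap of this pair moves by 0.6 kcal/mol, which lies within the 0.8 kcal/mol that covers eight cases of ten; too close to call in electronic energy, the pair's order is called in free energy: the 2-furyl member has the lower barrier.

How often such an estimate holds was counted on some computed cases of the class; for further cases it may hold less often.

The def2-SVP basis is too small for the bonds of oxidised sulfur. Outside that comparison, on the same geometries, the more reliable ωB97M-V/def2-TZVP gives electronic barriers of 13.9 kcal/mol for the 2-furyl member and 15.4 kcal/mol for the 2-fluorophenyl member.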